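Look at the step as drawn, `O=C1CCC[CH:7]=[C:6]1Cl.FC(F)(F)[C:4](=[O:9])[O:8][OH:5]>>O=C1CCC[C@@H:7]2[C@@:6]1(Cl)[O:5]2.FC(F)(F)[C:4]([OH:9])=[O:8]`, and count the bonds that have to be made and broken. C7-O5, C6-O5 and H5-O9 form, while O5-H5 and O5-O8 break. That makes three new bonds and two lost ones. Beyond those, C7-C6 drops to a single bond, C4-O9 drops to a single bond, and O8-C4 rises to a double bond.

What does each molecule bring? The one on the left is a six-membered ring with a carbonyl group. Chlorine stands on C6, and C7 carries a hydrogen. The partner has a trifluoromethyl group on C4, and its chain runs from C4 through O8 and O5 to H5. Where does O5 end up? It is bonded to both C7 and C6, and it has parted from O8. And H5? It has crossed from O5 to O9, the oxygen doubly bonded to C4 in the drawing on the left.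

The step drawn here, read from left to right, is an epoxidation of an alkene by a peracid (the Prilezhaev reaction).

The calculation located the saddle point and the minima on both sides at B3LYP-D3(BJ)/def2-SVP in gas phase. Every other level here is a single point on those structures. That leaves you two open questions. How high is the saddle point above the separated molecules? And how far does that number differ from level to level? You need one convention in hand: unless the sentence names something else, read every energy as electronic energy at B3LYP-D3(BJ)/def2-SVP in the gas phase and every barrier as measured from the separated molecules.

Four other levels stand beside the geometry's own, so take the shifts one at a time. Start with the level that changes only the basis set. First, set against B3LYP-D3(BJ)/def2-SVP, B3LYP-D3(BJ)/6-31G(d)//B3LYP-D3(BJ)/def2-SVP moves the barrier, counted from the separated molecules, by 0.0 kcal/mol: the two values count as about the same; both barriers are in electronic energy in the gas phase. Now keep that basis set and change the method. Next, set against B3LYP-D3(BJ)/def2-SVP, M06-2X/6-31G(d)//B3LYP-D3(BJ)/def2-SVP raises the barrier, counted from the separated molecules, by 14.7 kcal/mol; both barriers are in electronic energy in the gas phase. Two names remain, each with a basis set of its own. Then, set against B3LYP-D3(BJ)/def2-SVP, ωB97M-V/def2-TZVP//B3LYP-D3(BJ)/def2-SVP raises the barrier, counted from the separated molecules, by 12.9 kcal/mol; both barriers are in electronic energy in the gas phase. Finally, set against B3LYP-D3(BJ)/def2-SVP, ωB97X-D/6-311+G(d,p)//B3LYP-D3(BJ)/def2-SVP raises the barrier, counted from the separated molecules, by 9.5 kcal/mol; both barriers are in electronic energy in the gas phase.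

And the barriers themselves, in the same order of levels? Keeping the structures of the saddle point and of the minima on both sides as B3LYP-D3(BJ)/def2-SVP gave them, the barrier in electronic energy above the separated molecules in the gas phase is 8.1 kcal/mol at B3LYP-D3(BJ)/def2-SVP, 8.1 kcal/mol at B3LYP-D3(BJ)/6-31G(d), 22.8 kcal/mol at M06-2X/6-31G(d), 21.0 kcal/mol at ωB97M-V/def2-TZVP and 17.6 kcal/mol at ωB97X-D/6-311+G(d,p).

What does the whole step come to between its two sides? Go through the levels once more. The geometry's own level gives a -48.9 kcal/mol reaction energy in electronic energy between the separate, relaxed molecules of the two sides at B3LYP-D3(BJ)/def2-SVP in the gas phase. Beside it, the calculation has a -46.4 kcal/mol reaction energy in electronic energy between the separate, relaxed molecules of the two sides at B3LYP-D3(BJ)/6-31G(d)//B3LYP-D3(BJ)/def2-SVP in the gas phase. Next comes a -54.6 kcal/mol reaction energy in electronic energy between the separate, relaxed molecules of the two sides at M06-2X/6-31G(d)//B3LYP-D3(BJ)/def2-SVP in the gas phase. Then comes a -51.2 kcal/mol reaction energy in electronic energy between the separate, relaxed molecules of the two sides at ωB97M-V/def2-TZVP//B3LYP-D3(BJ)/def2-SVP in the gas phase. The final entry is a -53.5 kcal/mol reaction energy in electronic energy between the separate, relaxed molecules of the two sides at ωB97X-D/6-311+G(d,p)//B3LYP-D3(BJ)/def2-SVP in the gas phase.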